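The question is this: for the step `C[C@@H:3]1[CH:7]=[C:1](c2ccccc2)[CH2:6][C:4](=O)[O:2]1>>C/[CH:3]=[CH:7]/[C:1](c1ccccc1)=[CH2:6].O=[C:4]=[O:2]`, how high is the barrier and what does the transition state look like? The forecaster could see the structures and the bonds that change, and it could see no number of the calculation. The reactant holds a six-membered ring with one oxygen atom in it. Going round the ring, O2 joins C3 to the carbonyl carbon C4, C4 is bonded to the methylene carbon C6, C6 is bonded to C1, and C1 carries the phenyl group. C1 is double-bonded to C7, and C7 is bonded to C3, which carries the methyl group. C3-O2 and C6-C4 break. C6-C1 rises to a double bond, C7-C3 rises to a double bond, and C1-C7 drops to a single bond. O2-C4 gains double-bond character, and the drawn products are carbon dioxide and a diene that carries the phenyl group.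

The step drawn here, read from left to right, is a retro-hetero-Diels-Alder loss of carbon dioxide from a 3,6-dihydro-2-pyranone to a diene.

The forecaster reasoned that six electrons would move around a cyclic array with no intermediate on the path. The forecaster judged C3-O2 to be the weaker of the two breaking bonds. It thought that stretching C3-O2 would develop partly cationic allylic character at C3 with support from the methyl group. The forecaster judged C6-C4 to be stronger and less polarizable, and it expected that bond to lag. It reasoned that the phenyl group on C1 would lower the barrier moderately because the emerging diene would be conjugated with the arene. It expected an electronic energy change close to thermoneutral, and it reasoned that neither end would pull the transition state strongly toward it. It concluded that the transition state would be central, with the carbon-oxygen bond stretched farther than the carbon-carbon bond. The forecaster guessed a value for the barrier and a length for each breaking bond at the transition state.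

The calculation locates a saddle point with a single imaginary frequency of 313i cm-1. Its geometry is the place to begin. Take the bond from C6 to the carbonyl carbon. The path opens with C6-C4 measuring 1.52 Å at the reactant end of the path and arrives at C6-C4 measuring 1.69 Å at the transition state. The forecast of 2.05 Å for C6-C4 was 0.36 Å too long. Now the bond from C3 to the ring oxygen. Here the path opens with C3-O2 measuring 1.44 Å at the reactant end of the path and arrives at C3-O2 measuring 2.25 Å at the transition state. The forecast of 2.15 Å for C3-O2 was 0.10 Å too short, which counts as a hit.

The energies come next. For these, the level is ωB97M-V/def2-TZVP//B3LYP-D3(BJ)/def2-SVP in the gas phase and the energies are given in electronic energy, unless something else is named; a barrier is counted from the minimum at the reactant end of the path. The overall step carries a reaction energy of 1.5 kcal/mol in electronic energy between the minima at the two ends of the path at ωB97M-V/def2-TZVP//B3LYP-D3(BJ)/def2-SVP in the gas phase. The climb to the saddle point comes out as a 37.5 kcal/mol barrier in electronic energy above the minimum at the reactant end of the path at ωB97M-V/def2-TZVP//B3LYP-D3(BJ)/def2-SVP in the gas phase. The blind forecast of 34.0 kcal/mol for the barrier in electronic energy above the minimum at the reactant end of the path at ωB97M-V/def2-TZVP//B3LYP-D3(BJ)/def2-SVP in the gas phase was 3.5 kcal/mol too low.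

That leaves the look of the transition state. For this question, charges are IAO charges and bond orders are Wiberg bond orders in the IAO basis, at B3LYP-D3(BJ)/def2-SVP. The saddle point shows C6-C4 with a bond order of 0.70 at the transition state and C3-O2 with a bond order of 0.24. C6-C4 has covered 27% of the way to its product bond order, and C3-O2 has covered 73% of the way to its product bond order. On average the two breaking bonds stand at 50% of their change in bond order. The other four bonds change in bond order. On the carbon side of the ring, the optimised structure has C6-C1 with a bond order of 1.19, C7-C3 with a bond order of 1.47 and C1-C7 with a bond order of 1.39. In the departing carbon dioxide unit it has O2-C4 with a bond order of 1.48. The motion across the saddle point adds a further measure: of the stretching of the two breaking bonds in the imaginary mode, C3-O2 makes up 63%. The computed structure carries a synchronicity of 0.54 at the transition state. At the transition state, C3-O2 is further along than C6-C4. As for the course of the change, along the path the bonds change in one stage. On the position of the saddle point along the path, the blind forecast that the transition state would be central holds: this is a central transition state.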